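The reaction as drawn is `CC(C)(C)O[C@@H:7](C)[C:6](=O)[N:2]=[N+:9]=[N-:1]>>CC(C)(C)O[C@@H:7](C)[N:2]=[C:6]=O.[N:9]#[N:1]`. The reacting carbonyl carbon C6 carries the carbonyl oxygen and stands between C7 and N2. C7 is a saturated carbon that bears one hydrogen, a methyl group and the oxygen of a tert-butoxy group; that oxygen joins C7 to a quaternary carbon with three methyl groups. N2 is the inner nitrogen of an azide group, a chain of three nitrogen atoms in the order N2, N9, N1, drawn with two double bonds, a formal positive charge on N9 and a formal negative charge on the terminal N1. The reactant `C[C@H:7](OC(C)(C)C)[C:6](=O)[N:2]=[N+:9]=[N-:1]` is thus an acyl azide with a tert-butoxy group on the carbon next to its carbonyl carbon, and C7 is a stereocentre. In this step C7 moves from C6 to N2: C7-C6 breaks and C7-N2 forms, while N2-N9 breaks and the pair N9 and N1 departs. C6-N2 rises to a double bond, and N9-N1 becomes a triple bond. One product is the isocyanate `C[C@@H:7]([N:2]=[C:6]=O)OC(C)(C)C`. Its C7 still carries the hydrogen, the methyl group and the tert-butoxy group, and the drawn arrangement at that stereocentre is unchanged, with N2 in the place that C6 held. The carbonyl oxygen stays on C6, which now ends the chain as the carbon of the isocyanate group. The other product is `[N:9]#[N:1]`, an uncharged molecule made of N9 and N1. For this reaction's class there is a card, counted over 34 reactions that we computed ourselves; as drawn, each is a Curtius rearrangement, and each has a path that joins its two ends; all of them start from an acyl azide whose carbonyl carbon is bound to a saturated carbon with one hydrogen; the same holds of this reaction, which is not one of them. At ωB97M-V/def2-TZVP//B3LYP-D3(BJ)/def2-SVP in the gas phase, all energies are electronic; a barrier counts from the minimum at the reactant end of the path. Eight of ten barriers of the card lie between 25.7 kcal/mol and 29.6 kcal/mol; the median, 26.5 kcal/mol, is the estimate for this reaction. The card's test on itself: each member is left out in turn and given the median of the others; the mean absolute error is 1.1 kcal/mol, and 79% of the estimates lie within two kcal/mol. This reaction's barrier from the calculation itself is 27.8 kcal/mol. That lies inside the span of the card's middle eight tenths. The estimate came out 1.3 kcal/mol too low, a miss about as large as the card's mean error of 1.1 kcal/mol. At the saddle point, for C7-N2 eight of ten of the card's reactions have 2.19 Å to 2.26 Å; their median, the estimate, is 2.20 Å, and the calculation gives 2.27 Å, 0.07 Å from it; for C7-C6 eight of ten of the card's reactions have 1.60 Å to 1.64 Å; their median, the estimate, is 1.60 Å, and the calculation gives 1.65 Å, 0.05 Å from it; for N2-N9 eight of ten of the card's reactions have 1.75 Å to 1.81 Å; their median, the estimate, is 1.79 Å, and the calculation gives 1.73 Å, 0.06 Å from it. As judged by how far its bonds have changed, the saddle point is early.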